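Start where nothing has moved yet, and ask only what the drawing shows. The reactant is `[H]/[N:2]=[C:8]([C:5](C)=O)/[C:6](C)=[CH:4]\[NH2:7]`. C8 is the imine carbon: it holds N2 by a double bond, the acetyl carbon C5 by a single bond, and C6 by a single bond. C6 bears a methyl group and is doubly bonded to C4, and C4 bears a hydrogen and the amino nitrogen N7. The product is `C[C:5](=O)[CH:4]([C:6](C)=[C:8]=[NH:2])[NH2:7]`. There the acetyl group stands on C4, and C8 is left with two neighbours, C6 and N2.

What has to happen to get from one drawing to the other? C8-C5 breaks. C5-C4 forms. C8-C6 rises to a double bond, and C6-C4 drops to a single bond. The acetyl carbon therefore passes from one end of the chain C8, C6, C4 to the other end, and at the transition state C5 closes a ring of four atoms with these three. N2 and N7 stand outside that ring.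

The drawings stop there, and a sceptic has questions that they leave open. Where along the path does the transition state lie? How are the two bonds to C5 placed against one another at that point? How high is the barrier? Does the path stop anywhere between the two ends?

Two conventions are needed for what comes next. On bonding, by bond order is meant the Wiberg bond order in the IAO basis. On energies, the level is B3LYP-D3(BJ)/def2-SVP in the gas phase and the energies are given in electronic energy, unless something else is named; a barrier is counted from the minimum at the reactant end of the path.

Now to the path itself. The thing to watch is C5 and its two distances, the one to C8 and the one to C4. In the calculation, at 25% of the stretch of the path in which the bonds change the electronic energy at B3LYP-D3(BJ)/def2-SVP in the gas phase is 48.6 kcal/mol above the minimum at the reactant end of the path, with C5-C4 at 2.58 Å (bond order 0.07), C8-C5 at 1.70 Å (0.79).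

The next matter is the saddle point and its place. As computed, the transition state lies at 60% of the stretch of the path in which the bonds change, and judged by how far the bond changes have come, the transition state is central. What do the two bonds to C5 look like there? The optimised path has it that at 60% of the stretch of the path in which the bonds change the electronic energy at B3LYP-D3(BJ)/def2-SVP in the gas phase is 80.1 kcal/mol above the minimum at the reactant end of the path, with C5-C4 at 2.14 Å (bond order 0.35), C8-C5 at 2.07 Å (0.34). Which of the two has come further by its own measure? By the bond orders, at the transition state, C5-C4 is less advanced than C8-C5. Each bond also has a mark of its own along the path: C8-C5 is half changed at 51% of the stretch of the path in which the bonds change, and C5-C4 is half changed at 66% of that stretch.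

Is there a resting place for C5 between its two partners? On this the answer is that the path runs in one stage.

How much weight can the height of the saddle point bear when it rests on one method alone? A second method applied to the same geometries is the check at hand. The path's own method yields a barrier in electronic energy above the minimum at the reactant end of the path at B3LYP-D3(BJ)/def2-SVP in the gas phase that comes to 80.1 kcal/mol. The second method yields a barrier in electronic energy above the minimum at the reactant end of the path at ωB97M-V/def2-TZVP//B3LYP-D3(BJ)/def2-SVP in the gas phase that comes to 80.7 kcal/mol.

What remains is the product end. The points to look at are again the two distances from C5, and the energy that the molecule still carries there. Close to the end of the stretch, at 97% of the stretch of the path in which the bonds change the electronic energy at B3LYP-D3(BJ)/def2-SVP in the gas phase is 41.4 kcal/mol above the minimum at the reactant end of the path, with C5-C4 at 1.66 Å (bond order 0.84), C8-C5 at 2.52 Å (0.05).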